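`CC[C:6]#[N+:2][CH2-:7].[CH2:8]=[O:1]>>CC[C:6]1=[N:2][CH2:7][O:1][CH2:8]1`

`[CH:6]#[N+:2][CH2-:7].[CH2:8]=[O:1]>>[CH:6]1=[N:2][CH2:7][O:1][CH2:8]1`

The pair shown is made of two reactions of a single class: from left to right as drawn, a 1,3-dipolar cycloaddition of a nitrile ylide to a carbonyl group each time.

Same in both, for my notes: the left-hand side is two molecules, a nitrile ylide and a carbonyl partner. In the ylide, C6 has a triple bond to N2, which carries the formal positive charge, and N2 is bonded to the methylene end C7, which carries the formal negative charge. In the partner, C8 has a double bond to O1. The right-hand side is one neutral five-membered ring. Going round it: C6, N2, C7, O1, C8. C6-C8 is a new bond and C7-O1 is a new bond. C8-O1 drops to a single bond. The triple bond of the ylide is gone, and a double bond joins C6 and N2 in the ring. The one changed group sits directly on C6, an atom whose bonds change, on both sides: ethyl in the ethyl member, hydrogen in the hydrogen member.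

The reaction energies compared are electronic ones, from the single level B3LYP-D3(BJ)/def2-SVP; a difference of 1.0 kcal/mol or less is too close to call; above that, the lower reaction energy is the more negative or less positive one; the same structures, those optimised in the gas phase, are used in both media; one definition serves both members: right-hand side less left-hand side, taken between the separate, relaxed molecules of the two sides. In the gas phase the reaction energy of the ethyl member is -61.6 kcal/mol and that of the hydrogen member -59.4 kcal/mol: the ethyl member is lower in reaction energy by 2.2 kcal/mol. The ethyl member has a reaction energy of -60.8 kcal/mol in a conductor-like polarizable continuum model of toluene, the hydrogen member one of -58.6 kcal/mol; the difference comes to 2.2 kcal/mol, and the lower value belongs to the ethyl member. Subtracting the ethyl member's reaction energy from the hydrogen member's gives the energy of a formal exchange: the hydrogen member's reaction forwards, the ethyl member's backwards. The step from the gas phase to the conductor-like model of toluene changes the reaction energy of the ethyl member by +0.8 kcal/mol and that of the hydrogen member by +0.8 kcal/mol; the difference is +2.2 kcal/mol both times: unchanged to the tenth. The count for this class covers 35 pairs built from 33 reactions: the median sizes are 1.2 kcal/mol for the shift of a reaction energy and 0.1 kcal/mol for the change of a difference; in eight pairs out of ten the change stays at 0.3 kcal/mol or less; a lower member can be named in the gas phase in 25 pairs: in the conductor-like model of toluene the same member is lower in 23, the other in none, and the call is too close in 2; this pair was itself counted. In the case of one more pair from this class, take the difference in the conductor-like model of toluene to be its value in the gas phase: within 0.3 kcal/mol of that value eight times out of ten; the ranking is kept in 23 of 25 ranked pairs; single reaction energies are shifted at least twice as much, 1.2 kcal/mol against 0.1 kcal/mol in the median; whether the continuum model is right in itself, these counts do not say. In this pair the difference is the same to the tenth at both settings, within the rule's 0.3 kcal/mol; and the ethyl member keeps the lower reaction energy from the gas phase to the conductor-like model of toluene.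

How often such an estimate holds was counted on some computed cases of the class; for further cases it may hold less often.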